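`O=c1o[cH:8][cH:7][cH:9][cH:5]1.[CH:6]#[CH:1]>>O=C1O[C@H:8]2[CH:7]=[CH:9][C@@H:5]1[CH:6]=[CH:1]2`

`O=c1o[cH:8][cH:7][cH:9][cH:5]1.c1coc([C:6]#[CH:1])c1>>O=C1O[C@H:8]2[CH:7]=[CH:9][C@@H:5]1[C:6](c1ccco1)=[CH:1]2`

The two reactions drawn here belong to one class: read from left to right, each is a Diels-Alder reaction of a 2-pyrone with an alkyne.

The one change between the two drawings: C6 carries a hydrogen in the hydrogen member and a 2-furyl group in the 2-furyl member. That group sits directly on a reacting atom: C6 is an alkyne carbon that gains a new bond. It is attached through the furan carbon next to the furan oxygen.

The diene partner in both is the pyrone, a six-membered cyclic ester. Going round the ring from the ring oxygen: C8, C7, C9, C5, then the carbonyl carbon. The alkyne partner of the hydrogen member is the bare alkyne with a hydrogen on each end. In the 2-furyl member, C1 keeps its hydrogen.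

Two bonds form in both reactions, C5-C6 and C8-C1, and none breaks. C5-C9 and C7-C8 drop to single bonds, and C9-C7 rises to a double bond. C6-C1 is a triple bond in the alkyne and a double bond in the product.

Both products are bridged bicyclic lactones with C5 and C8 as bridgeheads. Three bridges link them: the ester unit, the C9-C7 double bond and the C6-C1 double bond. The furan ring is drawn unchanged.

One set of geometries, from B3LYP-D3(BJ)/def2-SVP, serves both levels; the zero of both barriers is the separated molecules; which barrier is the lower is said only for gaps over 1.0 kcal/mol; electronic energy and the gas phase apply to every barrier here.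

At M06-2X/def2-TZVP the calculation gives 23.0 kcal/mol for the hydrogen member and 24.8 kcal/mol for the 2-furyl member: the two lie 1.8 kcal/mol apart, and the hydrogen member has the lower barrier.

At ωB97M-V/def2-TZVP, the hydrogen member has a barrier of 23.3 kcal/mol and the 2-furyl member one of 25.4 kcal/mol, a gap of 2.1 kcal/mol with the hydrogen member as the lower.

The barriers move by +0.3 kcal/mol for the hydrogen member and by +0.6 kcal/mol for the 2-furyl member between M06-2X/def2-TZVP and ωB97M-V/def2-TZVP; with its sign, as the 2-furyl member's barrier less the hydrogen member's, the gap reads +1.8 kcal/mol and then +2.1 kcal/mol: a move of 0.3 kcal/mol.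

Across 533 counted pairs of 315 reactions in this class, the sizes of the moves have these medians: 0.5 kcal/mol for a barrier, 0.3 kcal/mol for a gap; for eight of ten gaps the move is 0.6 kcal/mol or less; counted over the 319 pairs whose gap is called at M06-2X/def2-TZVP: the same order at ωB97M-V/def2-TZVP in 273, the other order in none, too close to call in 46; the count takes in this pair too.

When a further pair of the class is taken up, what the gap is at M06-2X/def2-TZVP serves as the estimate at ωB97M-V/def2-TZVP, and eight of ten stay within 0.6 kcal/mol of that; a barrier by itself moves by 0.5 kcal/mol in the median, more than a gap (0.3 kcal/mol) but less than twice as far; how true either level is lies outside these numbers.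

For this pair the gap's move is 0.3 kcal/mol: within the 0.6 kcal/mol that covers eight cases of ten; the hydrogen member has the lower barrier at M06-2X/def2-TZVP and at ωB97M-V/def2-TZVP alike: the order holds.

How often such an estimate holds was counted on some computed cases of the class; for further cases it may hold less often.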